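`C[C@H:3]([CH3:1])[Se@:6](c1ccc(Cl)cc1)=[O:4]`

Notes to self on this one, structures before anything else. Se6 is the centre of the left-hand molecule, and three groups sit on it as drawn: the doubly bonded oxygen O4, a para-chlorophenyl ring, and an isopropyl group attached through its central carbon C3. C3 holds two methyl groups, and one of them is C1, the carbon that carries the hydrogen H1. The other methyl group is a bystander in the drawing, and so are the ring and its chlorine, which come through on the right-hand side as they went in.

The reaction as drawn: `C[C@H:3]([CH3:1])[Se@:6](c1ccc(Cl)cc1)=[O:4]>>C[CH:3]=[CH2:1].Clc1ccc([Se:6][OH:4])cc1`.

The step drawn here, read from left to right, is a selenoxide syn elimination.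

Reading the two sides against each other: two bonds break, H1-C1 and C3-Se6, and one forms, H1-O4. C1 and C3 are direct neighbours, so the carbon that gives up H1 and the carbon that gives up selenium are bonded to each other, and C1-C3 gains double-bond character in the alkene on the right, while Se6-O4 drops from a double to a single bond. O4 and C3 both hang on Se6, so H1 travels from a carbon of the isopropyl group to the oxygen on the same selenium. On the right, Se6 keeps the ring and O4, and O4 holds the former H1.

For these notes, energies are given in electronic energy at B3LYP-D3(BJ)/def2-SVP in the gas phase, unless something else is named, and a barrier is counted from the minimum at the reactant end of the path. For the bonds, the bond orders are of Wiberg's kind, in the IAO basis.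

The atoms to watch are H1, O4, C1, C3 and Se6.

At 5% of the stretch of the path in which the bonds change the electronic energy at B3LYP-D3(BJ)/def2-SVP in the gas phase is 5.0 kcal/mol above the minimum at the reactant end of the path, with H1-O4 at 2.00 Å (bond order 0.06), H1-C1 at 1.11 Å (0.89), C3-Se6 at 2.16 Å (0.75).

Where does the transition state lie?

The transition state lies at 55% of the stretch of the path in which the bonds change.

How high is it?

The climb comes to a barrier of 17.5 kcal/mol in electronic energy above the minimum at the reactant end of the path at B3LYP-D3(BJ)/def2-SVP in the gas phase. Beside it stands a barrier of 25.8 kcal/mol in electronic energy above the minimum at the reactant end of the path at ωB97M-V/def2-TZVP//B3LYP-D3(BJ)/def2-SVP in the gas phase.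

How far have the bond changes come at that point?

Judged by how far the bond changes have come at the transition state, 47% on average (under 40% early, over 60% late), the transition state is central; the per cent of the stretch says where it lies on the way, which is another measure.

And the two bonds that share H1: do they change together or one after the other?

Along the path H1-C1 and H1-O4 change together.

H1 is the atom to keep an eye on at the saddle point. At the transition state, H1-C1 and H1-O4 are about equally far along.

Zooming out, along the path the bonds change in one stage.

Now the same atoms on the other side of the transition state: H1, O4, C1, C3 and Se6.

At 74% of the stretch of the path in which the bonds change the electronic energy at B3LYP-D3(BJ)/def2-SVP in the gas phase is 7.8 kcal/mol above the minimum at the reactant end of the path, with H1-O4 at 1.01 Å (bond order 0.73), H1-C1 at 1.72 Å (0.13), C3-Se6 at 2.64 Å (0.15).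

At 74% of that stretch the path is not yet at its end: the energy there lies 12.1 kcal/mol above the minimum at the product end of the path.

The step as a whole has a reaction energy of -4.3 kcal/mol in electronic energy between the minima at the two ends of the path at B3LYP-D3(BJ)/def2-SVP in the gas phase.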